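How far does the barrier of this ring closure differ from one level of theory to another?

Look first at which groups sit on the reacting atoms in `c1ccc([C:6]#[N+:2][S-:9])cc1.C1COC([C:3]#[CH:7])O1>>c1ccc(-[c:6]2[n:2][s:9][c:3](C3OCCO3)[cH:7]2)cc1`. On the left, C6 carries a phenyl ring and is triple-bonded to N2. N2 carries the positive formal charge and is bonded to S9, which carries the negative one. In the alkyne, C7 is the terminal carbon with its hydrogen. C3 carries a five-membered ring with two oxygen atoms, both of them on the carbon attached to C3. On the right, C6-C7 and S9-C3 are new bonds, and the product as drawn has a five-membered ring made of C6, N2, S9, C3 and C7. The phenyl ring stays on C6, the oxygen ring stays on C3, and C7 keeps its hydrogen.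

As drawn, from left to right, this step is a 1,3-dipolar cycloaddition of a nitrile sulfide to an alkyne.

The saddle point of this step and the minima on both sides were optimised at B3LYP-D3(BJ)/def2-SVP, and every other level here is a single point on those structures. Two questions are open. How high is the barrier at the geometry's own level? And how far from that number does each other level come out?

The setting, unless another is named: electronic energy, B3LYP-D3(BJ)/def2-SVP, the gas phase, with a barrier measured from the complex of the two partners. For the geometry's own level, the calculation gives a 16.4 kcal/mol barrier at B3LYP-D3(BJ)/def2-SVP in the gas phase, in electronic energy, above the complex of the two partners. Between the two ends of the step, it finds a -72.8 kcal/mol reaction energy at B3LYP-D3(BJ)/def2-SVP in the gas phase, in electronic energy, between the minima at the two ends of the path.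

Now take another functional on the same basis set. What does it give for the barrier? This single point yields a 15.0 kcal/mol barrier at PBE0-D3(BJ)/def2-SVP//B3LYP-D3(BJ)/def2-SVP in the gas phase, in electronic energy, above the complex of the two partners. With B3LYP-D3(BJ)/def2-SVP as the reference, PBE0-D3(BJ)/def2-SVP//B3LYP-D3(BJ)/def2-SVP gives a barrier, counted from the complex of the two partners, that is 1.4 kcal/mol lower, in electronic energy in the gas phase. For the whole step, the computed value is a -84.3 kcal/mol reaction energy at PBE0-D3(BJ)/def2-SVP//B3LYP-D3(BJ)/def2-SVP in the gas phase, in electronic energy, between the minima at the two ends of the path.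

A third functional comes next, still on that basis set. Here the saddle point stands at a 19.5 kcal/mol barrier at ωB97X-D/def2-SVP//B3LYP-D3(BJ)/def2-SVP in the gas phase, in electronic energy, above the complex of the two partners. With B3LYP-D3(BJ)/def2-SVP as the reference, ωB97X-D/def2-SVP//B3LYP-D3(BJ)/def2-SVP gives a barrier, counted from the complex of the two partners, that is 3.1 kcal/mol higher, in electronic energy in the gas phase. The ends of the path are separated by a -79.9 kcal/mol reaction energy at ωB97X-D/def2-SVP//B3LYP-D3(BJ)/def2-SVP in the gas phase, in electronic energy, between the minima at the two ends of the path.

One change remains: keep that third functional and swap the basis set. What happens to the two numbers then? The calculation now arrives at a 19.9 kcal/mol barrier at ωB97X-D/6-311+G(d,p)//B3LYP-D3(BJ)/def2-SVP in the gas phase, in electronic energy, above the complex of the two partners. With B3LYP-D3(BJ)/def2-SVP as the reference, ωB97X-D/6-311+G(d,p)//B3LYP-D3(BJ)/def2-SVP gives a barrier, counted from the complex of the two partners, that is 3.5 kcal/mol higher, in electronic energy in the gas phase. For the step as a whole, this last single point comes to a -76.6 kcal/mol reaction energy at ωB97X-D/6-311+G(d,p)//B3LYP-D3(BJ)/def2-SVP in the gas phase, in electronic energy, between the minima at the two ends of the path.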